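`CS[C:2](=[S:9])[O:6][CH2:3][CH2:8]C(=O)C(F)(F)F>>CS[C:2]([SH:9])=[O:6].O=C(C(F)(F)F)[CH:8]=[CH2:3]`

`CS[C:2](=[S:9])[O:6][CH2:3][CH2:8]CC#N>>CS[C:2]([SH:9])=[O:6].N#CC[CH:8]=[CH2:3]`

Each of the two reactions drawn here, read from left to right, is a Chugaev elimination.

One group separates the two structures: C8 carries a trifluoroacetyl group in the trifluoroacetyl member and a cyanomethyl group in the cyanomethyl member. The rest of the drawing is shared. Each starting molecule is a xanthate: C2 carries a methylthio group, a double bond to S9 and a single bond to O6, and O6 leads through the methylene carbon C3 to C8, which bears H8 and the varied group. In both members the H8-S9 bond forms, the H8-C8 bond breaks and the C3-O6 bond breaks. C8-C3 rises to a double bond, O6-C2 rises to a double bond, and C2-S9 drops to a single bond. The reacting atoms S9, C2, O6, C3, C8 and H8 form a ring of six atoms at the transition state. The varied group therefore sits directly on a reacting atom, one that gives up its bond to H8. Each reaction gives two products. One is the same small molecule for both members, with the methylthio group on C2, a double bond from C2 to O6, and the former H8 on S9. The other is an alkene that keeps the varied group on C8, with C3 as its methylene end.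

The geometries come from B3LYP-D3(BJ)/def2-SVP for both levels; either member's barrier starts from the reactant at its lowest located minimum; the numbers compared are electronic energies in the gas phase; no lower barrier is named where the two lie within 1.0 kcal/mol. At B3LYP-D3(BJ)/def2-SVP one finds a barrier of 33.5 kcal/mol for the trifluoroacetyl member and of 41.0 kcal/mol for the cyanomethyl member: the two lie 7.5 kcal/mol apart, and the trifluoroacetyl member has the lower barrier. For the trifluoroacetyl member the barrier at B3LYP-D3(BJ)/def2-TZVP is 32.0 kcal/mol, for the cyanomethyl member it is 38.7 kcal/mol: the trifluoroacetyl member has the lower barrier, by 6.7 kcal/mol. With the change of level the trifluoroacetyl member's barrier moves by -1.5 kcal/mol and the cyanomethyl member's by -2.3 kcal/mol; with its sign, as the cyanomethyl member's barrier less the trifluoroacetyl member's, the gap reads +7.5 kcal/mol and then +6.7 kcal/mol: a move of 0.8 kcal/mol. Over 75 counted pairs, made of 92 reactions of this class, a single barrier moves by a median of 1.8 kcal/mol, the gap of a pair by a median of 0.6 kcal/mol, signs left aside; eight of ten gaps stay within 1.1 kcal/mol; the order that is called at B3LYP-D3(BJ)/def2-SVP, in 56 pairs, stands at B3LYP-D3(BJ)/def2-TZVP in 43, is turned round in none and is too close to call in 13; this pair is one of those counted. When a further pair of the class is taken up, the gap at B3LYP-D3(BJ)/def2-SVP carries over to B3LYP-D3(BJ)/def2-TZVP as it is, within 1.1 kcal/mol in eight cases of ten; against a gap's 0.6 kcal/mol, a barrier's own median move is 1.8 kcal/mol: twice as much or more; these numbers leave aside how near either level comes to the truth. The gap of this pair moves by 0.8 kcal/mol, which lies within the 1.1 kcal/mol that covers eight cases of ten; and the order stands: the lower barrier is the trifluoroacetyl member's at B3LYP-D3(BJ)/def2-SVP and at B3LYP-D3(BJ)/def2-TZVP.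

How often such an estimate holds was counted on some computed cases of the class; for further cases it may hold less often.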